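`C[N-:3][N+:1]#[C:2]c1ccc(F)cc1.N#C[C:7](C#N)=[CH2:9]`

A methyl group on N3 and a para-fluorophenyl ring on C2 stand at the two reacting ends of one molecule, and two cyano groups on C7 stand next to the methylene carbon C9 of the other: `C[N-:3][N+:1]#[C:2]c1ccc(F)cc1.N#C[C:7](C#N)=[CH2:9]>>C[N:3]1[N:1]=[C:2](c2ccc(F)cc2)[C:7](C#N)(C#N)[CH2:9]1`. The step drawn here, read from left to right, is a 1,3-dipolar cycloaddition of a nitrile imine to an alkene. One molecule, `C[N-:3][N+:1]#[C:2]c1ccc(F)cc1`, offers a chain of three reacting atoms, C2, N1 and N3. N1 lies in the middle of the chain, carries the formal positive charge, has no substituent, and is joined to C2 by a triple bond and to N3 by a single bond. N3 is the end with the formal negative charge, and the methyl group is its one substituent. C2 is the other end and carries the aryl ring, in which the fluorine stands para to the attachment. The other molecule, `N#C[C:7](C#N)=[CH2:9]`, is an alkene whose double bond joins C7 to C9. C7 carries both cyano groups and no hydrogen, while C9 is a methylene end with two hydrogens and no other group. Two bonds form in this step and none breaks. The new C2-C7 bond links the aryl-bearing carbon to the carbon with the cyano groups. The new N3-C9 bond links the methyl-bearing nitrogen to the methylene end. C7-C9 drops to a single bond, and the triple bond C2-N1 becomes a double bond. The product, `C[N:3]1[N:1]=[C:2](c2ccc(F)cc2)[C:7](C#N)(C#N)[CH2:9]1`, is a neutral five-membered ring with no formal charges, and C7 in it is a quaternary carbon. Barriers from the complex of the two partners, in electronic energy, in the gas phase, on geometries optimised at B3LYP-D3(BJ)/def2-SVP. A complex of the two molecules lies 8.8 kcal/mol below them at M06-2X/def2-TZVP, and the saddle point 7.4 kcal/mol below them: counted from the separated molecules the barrier would be negative, so the barriers here count from the complex. From M06-2X/def2-TZVP to ωB97M-V/def2-TZVP this step's barrier goes from 1.4 kcal/mol to 0.9 kcal/mol: by -0.5 kcal/mol. The class's own record, 285 steps computed alike: a median move of -1.0 kcal/mol, eight of ten from -1.4 kcal/mol to -0.5 kcal/mol: this step lies at the upper edge of that span. The barrier at M06-2X/def2-TZVP with the class's median added came within 0.5 kcal/mol of the barrier at ωB97M-V/def2-TZVP in eight of ten or more of these steps: allow for as much on a next step of the class. For this step too the sum came within the allowance: 0.4 kcal/mol, 0.5 kcal/mol from its barrier at ωB97M-V/def2-TZVP; with nothing added the two barriers lie 0.5 kcal/mol apart; this step is one of the 285 steps counted.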